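`C[n:8]1[n:4][n:3][c:1](-c2ccc(F)o2)[n:6]1`

A: The drawn ring carries two groups. The methyl group sits on N8 and the fluorofuryl group on C1, and N6 lies between those two atoms. The tetrazole is a five-membered ring. Here is the step as drawn: `C[n:8]1[n:4][n:3][c:1](-c2ccc(F)o2)[n:6]1>>C[N-:8][N+:6]#[C:1]c1ccc(F)o1.[N:4]#[N:3]`.

B: Which bonds go?

A: C1-N3 breaks and N8-N4 breaks. As drawn, from left to right, this step is a loss of dinitrogen from a 2,5-disubstituted tetrazole to a nitrile imine.

B: What would one expect of the barrier from the structures alone?

A: The forecaster reasoned that the ring would have to be unravelled before the dinitrogen triple bond paid anything back. It thought the fluorofuryl group should delocalise the developing charge at C1 and ease the barrier a little. The methyl group on N8 should change little. The fluorine should have only a small polar effect.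

B: And the products?

A: The forecaster argued that releasing dinitrogen should be a strong driving force, but the charge-separated nitrile imine and the sacrificed ring should cost more. Conjugation with the furan should soften that cost. The step was expected to be uphill in electronic energy.

B: Let us have the energies, then. What is the convention?

A: Energies are given in electronic energy at ωB97M-V/def2-TZVP//B3LYP-D3(BJ)/def2-SVP in the gas phase, unless something else is named, and a barrier is counted from the reactant at its lowest located minimum.

B: How tall is the climb to the saddle point?

A: The calculation finds a 51.0 kcal/mol barrier in electronic energy above the reactant at its lowest located minimum at ωB97M-V/def2-TZVP//B3LYP-D3(BJ)/def2-SVP in the gas phase. The blind forecast of 42.0 kcal/mol for the barrier in electronic energy above the reactant at its lowest located minimum at ωB97M-V/def2-TZVP//B3LYP-D3(BJ)/def2-SVP in the gas phase was 9.0 kcal/mol too low.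

B: And from the other starting point, the end of the path itself?

A: There the count comes to a 51.0 kcal/mol barrier in electronic energy above the minimum at the reactant end of the path at ωB97M-V/def2-TZVP//B3LYP-D3(BJ)/def2-SVP in the gas phase.

B: Keep the geometries and change the method. What happens?

A: On the geometries optimised at B3LYP-D3(BJ)/def2-SVP, the saddle point's and those of the minima on both sides, the barrier in electronic energy above the reactant at its lowest located minimum in the gas phase comes to 43.6 kcal/mol at B3LYP-D3(BJ)/def2-SVP, 41.8 kcal/mol at B3LYP-D3(BJ)/6-31G(d), 40.0 kcal/mol at B3LYP-D3(BJ)/def2-TZVP, 54.8 kcal/mol at ωB97X-D/def2-SVP and 51.0 kcal/mol at ωB97M-V/def2-TZVP.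

B: Set each one against the geometry's own level.

A: Set against B3LYP-D3(BJ)/def2-SVP, B3LYP-D3(BJ)/6-31G(d)//B3LYP-D3(BJ)/def2-SVP lowers the barrier, counted from the reactant at its lowest located minimum, by 1.8 kcal/mol, both in electronic energy in the gas phase.

B: And the larger basis with the same functional?

A: Set against B3LYP-D3(BJ)/def2-SVP, B3LYP-D3(BJ)/def2-TZVP//B3LYP-D3(BJ)/def2-SVP lowers the barrier, counted from the reactant at its lowest located minimum, by 3.6 kcal/mol, both in electronic energy in the gas phase.

B: And the other functional on the original basis?

A: Set against B3LYP-D3(BJ)/def2-SVP, ωB97X-D/def2-SVP//B3LYP-D3(BJ)/def2-SVP raises the barrier, counted from the reactant at its lowest located minimum, by 11.2 kcal/mol, both in electronic energy in the gas phase.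

B: What about a surrounding continuum? Two solvents were tried, each with two models.

A: Going from the gas phase to a conductor-like polarizable continuum model of toluene at B3LYP-D3(BJ)/def2-SVP, in electronic energy, raises the barrier, counted from the reactant at its lowest located minimum, by 1.9 kcal/mol, and going from the gas phase to the SMD (solvation model based on density) continuum model of toluene at B3LYP-D3(BJ)/def2-SVP, in electronic energy, raises the barrier, counted from the reactant at its lowest located minimum, by 2.7 kcal/mol. For the second solvent, going from the gas phase to a conductor-like polarizable continuum model of acetonitrile at B3LYP-D3(BJ)/def2-SVP, in electronic energy, raises the barrier, counted from the reactant at its lowest located minimum, by 3.2 kcal/mol, and going from the gas phase to the SMD (solvation model based on density) continuum model of acetonitrile at B3LYP-D3(BJ)/def2-SVP, in electronic energy, raises the barrier, counted from the reactant at its lowest located minimum, by 4.3 kcal/mol.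

B: Where does the step lead?

A: The path closes on a reaction energy in electronic energy between the minima at the two ends of the path at ωB97M-V/def2-TZVP//B3LYP-D3(BJ)/def2-SVP in the gas phase that comes to 23.1 kcal/mol. Next comes a reaction energy in electronic energy between the minima at the two ends of the path at B3LYP-D3(BJ)/def2-SVP in the gas phase that comes to 21.0 kcal/mol. The final figure is a reaction energy in electronic energy between the separate, relaxed molecules of the two sides at ωB97M-V/def2-TZVP//B3LYP-D3(BJ)/def2-SVP in the gas phase that comes to 24.5 kcal/mol. The blind forecast of 26.0 kcal/mol for the reaction energy in electronic energy between the separate, relaxed molecules of the two sides at ωB97M-V/def2-TZVP//B3LYP-D3(BJ)/def2-SVP in the gas phase was 1.5 kcal/mol too high, which counts as a hit.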